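The ring of atoms in which the bonds change is read from the reaction as drawn, `C=C[C:7]#[N+:3][O-:1].COC(=O)[C:9](CO)=[CH2:6]>>C=C[C:7]1=[N:3][O:1][C@@:9](CO)(C(=O)OC)[CH2:6]1`. At the saddle point the reacting atoms C7, N3, O1, C9 and C6 form a ring of five atoms, and in the calculated transition state the ester carbonyl group is s-cis to the reacting C6-C9 double bond.

Take the partners in turn. One of them, `C=C[C:7]#[N+:3][O-:1]`, is a nitrile oxide with a vinyl group on its carbon. C7 carries that group and stands in a triple bond to N3; N3 bears the formal positive charge and O1 the formal negative charge. The chain of three atoms C7, N3 and O1 has C7 and O1 as its ends. The other partner, `[CH2:6]=[C:9](CO)C(=O)OC`, is an alkene. Its double bond joins C6, a methylene end, to C9, and C9 carries a hydroxymethyl group and a methyl ester group.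

Now lay the two ends of the chain against the two ends of the alkene, as the labels pair them. C7 meets C6 and O1 meets C9, so two bonds form, C7-C6 and O1-C9, and no bond breaks. C7-N3 goes from a triple bond to a double bond as drawn, and C6-C9 drops to a single bond. The formal charges on N3 and O1 are absent from the product as drawn.

What comes out is `C=C[C:7]1=[N:3][O:1][C@@:9](CO)(C(=O)OC)[CH2:6]1`, with a five-membered ring that reads O1, N3, C7, C6, C9. C7 keeps the vinyl group, and the double bond of that group stands unchanged. C6 is now a ring methylene between C7 and C9. C9 is a stereocentre carrying O1, C6, the hydroxymethyl group and the ester group, and none of the bonds inside those two groups changes.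

How high is the barrier of this one saddle point?

Energies are electronic, at B3LYP-D3(BJ)/def2-SVP; the barrier is counted from the complex of the two partners; each number in a solvent rests on single points at the gas-phase geometries and is set against the gas phase; 0.5 kcal/mol or less counts as about the same.

The calculation finds a barrier of 15.9 kcal/mol in the gas phase.

With the conductor-like model, acetonitrile lowers the barrier by 1.3 kcal/mol; toluene lowers it by 0.8 kcal/mol.

With SMD, acetonitrile lowers the barrier by 1.3 kcal/mol; toluene lowers it by 0.4 kcal/mol: the second counts as about the same as in the gas phase.

Which of the two continuum models is used, the conductor-like one or SMD, moves the barrier by no more than 0.5 kcal/mol for either solvent.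

The charges are IAO charges.

The labelled atoms are C7, N3 and O1 of `C=C[C:7]#[N+:3][O-:1]` and C6 and C9 of `[CH2:6]=[C:9](CO)C(=O)OC`; C7-C6 and O1-C9 are the new bonds, C7-N3 and C6-C9 go down in bond order, and N3-O1, drawn single on both sides, goes down in computed bond order.

The labelled atoms bear 0.11 e less charge, whatever its sign, at the transition state than at the reactant end of the path.

In every 100 steps computed alike whose labelled atoms bear over 0.10 e less charge, signs aside, at the transition state, acetonitrile in the conductor-like model lowers the barrier in 30, raises it in 35 and leaves it about the same in 35: this step belongs to the 30 with the lower barrier; in SMD acetonitrile lowers this step's barrier.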